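Start with what sits at the reacting atoms in the step as drawn: `COC(=O)[C@@:5]12[C@](C)(OC)C[C@@H:1]([CH:4]=[CH:3]1)[O:6][C:7]2=O>>COC(=O)[C:5]1=[CH:3][CH:4]=[CH:1]C[C@@]1(C)OC.O=[C:7]=[O:6]`. The step drawn here, read from left to right, is a retro-Diels-Alder loss of carbon dioxide from the bicyclic adduct of a 2-pyrone and an alkene. The adduct has two bridgehead carbons, C5 and C1, joined by three bridges of two atoms each. C5 carries the methyl ester group and has no hydrogen, while C1 carries one hydrogen. One bridge is the ring double bond C3-C4, with C3 attached to C5 and C4 attached to C1. Another is the lactone link: C7, a carbonyl carbon, is bonded to C5, and O6 joins C7 to C1. The third bridge runs from C5 through a carbon bearing a methyl and a methoxy group, then through a methylene carbon, to C1. On the product side stand two molecules. One is carbon dioxide, `O=[C:7]=[O:6]`, made of C7, O6 and the carbonyl oxygen on C7. The other is `COC(=O)[C:5]1=[CH:3][CH:4]=[CH:1]C[C@@]1(C)OC`, a six-membered carbocycle with two ring double bonds. C5-C7 and C1-O6 break. No bond forms between atoms that were unconnected in the adduct. C5-C3 rises to a double bond and C4-C1 rises to a double bond, while C3-C4 drops to a single bond. O6-C7 rises to a double bond, beside the carbonyl on C7. The energies are electronic, in the gas phase; both levels are run on one set of geometries, from B3LYP-D3(BJ)/def2-SVP; by reaction energy is meant the difference between the separate, relaxed molecules of the two sides. For this step the calculation gives a reaction energy of -9.5 kcal/mol at B3LYP-D3(BJ)/def2-SVP and of -17.2 kcal/mol at B3LYP-D3(BJ)/def2-TZVP: the reaction energy shifts by -7.7 kcal/mol. For this class (384 counted steps), the shift has its median at -6.7 kcal/mol; -7.5 kcal/mol to -6.2 kcal/mol holds eight of ten; among those counted, this step lies under that span. Given a further step of the class, its reaction energy at B3LYP-D3(BJ)/def2-SVP less 6.7 kcal/mol stands for the one at B3LYP-D3(BJ)/def2-TZVP, with a margin of 0.8 kcal/mol, as far as that span reaches from the median; what the margin covers is the shift's spread among the counted steps, not the error of either level. Applied to this step, the rule turns -9.5 kcal/mol into -16.2 kcal/mol (less 6.7 kcal/mol), where B3LYP-D3(BJ)/def2-TZVP gives -17.2 kcal/mol, 1.0 kcal/mol away, outside the margin. This step's reaction energy is better taken from ωB97M-V/def2-TZVP, which on the same geometries gives -7.2 kcal/mol.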